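Notes for later on this step. On the azide `N#CC[N:8]=[N+:3]=[N-:6]` the chain of nitrogens runs N8, N3, N6. N8 is the inner end: it carries a methylene group that leads on to the cyano group. N3 is the nitrogen in the middle, and N6 is the bare terminal nitrogen. On the alkyne `[CH:9]#[C:2]CCC(=O)OC` the two reacting carbons are C9, which bears only its hydrogen, and C2, which bears a two-carbon chain ending in the methyl ester group.

The step as drawn: `N#CC[N:8]=[N+:3]=[N-:6].COC(=O)CC[C:2]#[CH:9]>>COC(=O)CC[c:2]1[n:6][n:3][n:8](CC#N)[cH:9]1`. As drawn, from left to right, this step is a 1,3-dipolar cycloaddition of an azide to an alkyne.

Two bonds form: N8-C9 and N6-C2. So N8, with its cyanomethyl group, is joined to the hydrogen-bearing carbon C9, and N6 is joined to the chain-bearing carbon C2. C9 keeps its hydrogen and C2 keeps its chain. C9-C2 is drawn triple in the alkyne, and N8-N3 and N3-N6 are drawn double in the azide; in the product all three stand in the ring. The product `COC(=O)CC[c:2]1[cH:9][n:8](CC#N)[n:3][n:6]1` has a five-membered ring. Going round it from C2, the atoms are N6, N3, N8 and C9. The ester group and the cyano group are drawn the same on both sides. Open from the drawing: the height of the transition state and where it stands on the path.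

Two conventions for these notes. Unless something else is named, barriers are counted from the complex of the two partners and given in electronic energy, in the gas phase, at B3LYP-D3(BJ)/def2-SVP. Charges are IAO charges and bond orders are Wiberg bond orders in the IAO basis.

Atoms to watch throughout: N8 with C9, and N6 with C2. 1% into the stretch of the path in which the bonds change, the electronic energy at B3LYP-D3(BJ)/def2-SVP in the gas phase stands at 11.3 kcal/mol above the complex of the two partners; N8-C9 is 2.48 Å long (bond order 0.07), N6-C2 is 2.54 Å long (0.07).

How high is the transition state at which N8-C9 and N6-C2 are forming? The calculation finds a 17.7 kcal/mol barrier above the complex of the two partners, in electronic energy at B3LYP-D3(BJ)/def2-SVP in the gas phase. Beside it stands a 22.3 kcal/mol barrier above the complex of the two partners, in electronic energy at ωB97M-V/def2-TZVP//B3LYP-D3(BJ)/def2-SVP in the gas phase.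

Where along the formation of N8-C9 and N6-C2 does the transition state lie? 28% of the stretch of the path in which the bonds change lies before the transition state.

How far have N8-C9 and N6-C2 come there in bond order? The two forming bonds have made 21% of their change in bond order at the transition state, on average: by that measure (under 40% early, over 60% late) it is early; where it lies on the way, in per cent of the stretch, is another measure. The path has a single stage.

And at the close of the stretch, what do N8-C9 and N6-C2 look like? 100% into the stretch of the path in which the bonds change, the electronic energy at B3LYP-D3(BJ)/def2-SVP in the gas phase stands at 58.5 kcal/mol below the complex of the two partners; N8-C9 is 1.42 Å long (bond order 1.19), N6-C2 is 1.39 Å long (1.26). At 100% of that stretch the path is not yet at its end: the energy there lies 12.0 kcal/mol above the minimum at the product end of the path. Computed, the step has a reaction energy that comes to -70.5 kcal/mol between the minima at the two ends of the path, in electronic energy at B3LYP-D3(BJ)/def2-SVP in the gas phase.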